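Start with what the drawing shows. The 3-nitrophenyl member runs as `[CH2:9]=[N+:1]=[N-:6].O=[N+]([O-])c1cccc([C:7]#[CH:3])c1>>O=[N+]([O-])c1cccc([C:7]2=[CH:3][N:6]=[N:1][CH2:9]2)c1`, and the pentafluorophenyl member runs as `[CH2:9]=[N+:1]=[N-:6].Fc1c(F)c(F)c([C:7]#[CH:3])c(F)c1F>>Fc1c(F)c(F)c([C:7]2=[CH:3][N:6]=[N:1][CH2:9]2)c(F)c1F`. The partner `[CH2:9]=[N+:1]=[N-:6]` is the same in both. Its C9 end bonds to C7 and its N6 end bonds to C3, and the two new bonds are C9-C7 and N6-C3. The one change is the aryl group on C7, an atom that gains a bond, while C3 carries a hydrogen in both members. In the 3-nitrophenyl group, the nitro group stands meta to the ring carbon bonded to C7. In the pentafluorophenyl group, fluorine occupies all five remaining ring positions, two of them on the carbons flanking that ring carbon.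

What should this change do to the barrier? The forecaster reasoned that C9 would be the nucleophilic end of the partner. It argued that the barrier would depend mainly on how electron-poor C7 was. The forecaster judged that a meta nitro group would act on C7 through a weaker and remote inductive pull. It reasoned, mistakenly, that the five fluorines would pull on C7 directly, with very little attenuation; their pull is in fact relayed through the ring and weakens with distance. The forecaster expected the pentafluorophenyl member to have the lower barrier, and it guessed a size for the gap as well.

Barriers are counted from the separated molecules; unless something else is named they are given in electronic energy, in the gas phase, at ωB97M-V/def2-TZVP//B3LYP-D3(BJ)/def2-SVP. On the direction of the effect, the blind forecast that the pentafluorophenyl member would have the lower barrier holds: the barrier in electronic energy above the separated molecules at ωB97M-V/def2-TZVP//B3LYP-D3(BJ)/def2-SVP in the gas phase for the 3-nitrophenyl member, 16.9 kcal/mol, is higher than that for the pentafluorophenyl member, 15.6 kcal/mol. The blind forecast of 1.5 kcal/mol for the gap by which the pentafluorophenyl member would lie below the other, both barriers taken in electronic energy above the separated molecules at ωB97M-V/def2-TZVP//B3LYP-D3(BJ)/def2-SVP in the gas phase, came out 0.2 kcal/mol too large, which counts as a hit. Going from one member to the other, the barrier in electronic energy above the separated molecules at ωB97M-V/def2-TZVP//B3LYP-D3(BJ)/def2-SVP in the gas phase of the 3-nitrophenyl member lies 1.3 kcal/mol above that of the pentafluorophenyl member.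

What do the two transition states look like? By bond order is meant the Wiberg bond order in the IAO basis, by charge the IAO charge, at B3LYP-D3(BJ)/def2-SVP. Along the path, the transition state is early in both members. Setting the two saddle points side by side, the two members are about the same in the C9-C7 distance, the N6-C3 distance, the charge on C9, the charge on N6 and the charge on C7, all at the transition state. The calculation shows C3 with a charge of -0.23 e at the transition state of the 3-nitrophenyl member, and beside it C3 with a charge of -0.21 e at the transition state of the pentafluorophenyl member.

Where does the step end? The drawn product of each member is a ring of five atoms with the aryl group on C7. For these products, the reaction energy in electronic energy between the separate, relaxed molecules of the two sides at ωB97M-V/def2-TZVP//B3LYP-D3(BJ)/def2-SVP in the gas phase for the 3-nitrophenyl member, -56.5 kcal/mol, is higher than that for the pentafluorophenyl member, -57.8 kcal/mol.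

How far does the effect hang on the level? The barrier in electronic energy above the separated molecules at B3LYP-D3(BJ)/def2-SVP in the gas phase for the 3-nitrophenyl member, 13.7 kcal/mol, is higher than that for the pentafluorophenyl member, 12.4 kcal/mol.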